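One bond has to form and three have to break in `N#Cc1ccc(-c2cc[c:7](-[c:4]3[n:5][o:1][c:2](=O)[o:9]3)o2)cc1>>N#Cc1ccc(-c2cc[c:7]([N:5]=[C:4]=[O:9])o2)cc1.O=[C:2]=[O:1]`: C7-N5 forms, while C7-C4, N5-O1 and C2-O9 break. As drawn, from left to right, this step is a loss of carbon dioxide from a dioxazolone to an isocyanate (the Lossen type). The reactant carries a five-membered ring of C4, N5, O1, C2 and O9, with C4 joined to C7 of the furan ring and C2 bearing a carbonyl oxygen outside the ring. Cutting N5-O1 and C2-O9 divides that ring into two fragments. One fragment holds N5, C4 and O9; the other holds O1 and C2 with the carbonyl oxygen, and it leaves as carbon dioxide. C7 exchanges its partner C4 for N5, and the chain of N5, C4 and O9 then hangs on C7 as the isocyanate group. C4-O9 rises to a double bond in that group, and O1-C2 rises to a double bond in carbon dioxide. Nothing drawn changes at the cyano group or the benzene ring.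

The saddle point linking these two sides, and the minima on both sides, were optimised at B3LYP-D3(BJ)/def2-SVP in gas phase. Three further levels, M06-2X/6-311+G(d,p), ωB97M-V/def2-TZVP and ωB97X-D/6-311+G(d,p), enter as single points on those structures. Two questions are open. How far does the barrier differ from one level to another? What height does each level give? Unless the sentence names something else, read every energy as electronic energy at B3LYP-D3(BJ)/def2-SVP in the gas phase and every barrier as measured from the reactant at its lowest located minimum. For the first of the three single-point levels, set against B3LYP-D3(BJ)/def2-SVP, M06-2X/6-311+G(d,p)//B3LYP-D3(BJ)/def2-SVP raises the barrier, counted from the reactant at its lowest located minimum, by 5.7 kcal/mol; both barriers are in electronic energy in the gas phase. For the second, set against B3LYP-D3(BJ)/def2-SVP, ωB97M-V/def2-TZVP//B3LYP-D3(BJ)/def2-SVP raises the barrier, counted from the reactant at its lowest located minimum, by 3.5 kcal/mol; both barriers are in electronic energy in the gas phase. For the third, set against B3LYP-D3(BJ)/def2-SVP, ωB97X-D/6-311+G(d,p)//B3LYP-D3(BJ)/def2-SVP raises the barrier, counted from the reactant at its lowest located minimum, by 1.7 kcal/mol; both barriers are in electronic energy in the gas phase. How high, then, is the saddle point at each level? Keeping the structures of the saddle point and of the minima on both sides as B3LYP-D3(BJ)/def2-SVP gave them, the barrier in electronic energy above the reactant at its lowest located minimum in the gas phase is 40.1 kcal/mol at B3LYP-D3(BJ)/def2-SVP, 45.8 kcal/mol at M06-2X/6-311+G(d,p), 43.6 kcal/mol at ωB97M-V/def2-TZVP and 41.8 kcal/mol at ωB97X-D/6-311+G(d,p).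

The energy of the whole step is a separate question, posed between the two sides of the reaction. How much energy separates the reactant from the isocyanate and carbon dioxide at each of these levels? The level of the geometry assigns the step a reaction energy that comes to -43.8 kcal/mol between the separate, relaxed molecules of the two sides, in electronic energy at B3LYP-D3(BJ)/def2-SVP in the gas phase. The first single-point level assigns it a reaction energy that comes to -44.4 kcal/mol between the separate, relaxed molecules of the two sides, in electronic energy at M06-2X/6-311+G(d,p)//B3LYP-D3(BJ)/def2-SVP in the gas phase. The second gives a reaction energy that comes to -40.7 kcal/mol between the separate, relaxed molecules of the two sides, in electronic energy at ωB97M-V/def2-TZVP//B3LYP-D3(BJ)/def2-SVP in the gas phase. The third yields a reaction energy that comes to -46.8 kcal/mol between the separate, relaxed molecules of the two sides, in electronic energy at ωB97X-D/6-311+G(d,p)//B3LYP-D3(BJ)/def2-SVP in the gas phase.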